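Which carbon of the ring holds its incoming partner closer at the transition state, the one with the methyl group or the one with the benzene ring? Note to self: write out the drawn step and read it slowly: `[c:9]1(-c2ccc(cc2)C(=O)NCC[C@H](C(=O)O)NC([C@@H](N)CN)=O)[n:3][n:6][c:8]([n:1][n:7]1)C.CO[CH:10]=[CH2:5]>>O([C@@H:10]1[CH2:5][C@:9]2([N:3]=[N:6][C@:8]1(C)[N:1]=[N:7]2)c1ccc(cc1)C(NCC[C@H](C(O)=O)NC(=O)[C@@H](N)CN)=O)C`. The drawing shows a cycloaddition of an alkene to a tetrazine, as far as the bicycle that still holds nitrogen.

Reading the left side. The substrate's central ring has six atoms, four of them nitrogen. C8 carries the methyl group. C9 carries the benzene ring, and the long chain on that ring, with its amides, carboxylic acid and amino groups, holds none of the labelled atoms. In the methyl vinyl ether, C10 carries the methoxy group and C5 is the methylene end.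

Now the right side. C9-C5 and C8-C10 form, so C5 and C10 bridge the ring. C5-C10 becomes single. In the product, N6-N3 and N7-N1 are drawn as double bonds, and C8 and C9 each have single bonds to nitrogen.

What's open? How long are the new bonds at the saddle point? How far has each bond changed there, on the ether side and inside the ring? Which partner gives up charge? How high is the barrier, and where does the step finish? The origin of both energies and geometries is OrbMol v2, which is a neural network potential. The potential approximates ωB97M-V/def2-TZVPD. A small network trained on like steps at the potential's target DFT level corrected both geometries and energies.

Lengths come first. C8-C10 in the transition structure, 2.20 Å, is longer than C9-C5, 2.00 Å. For comparison, the product has C9-C5 measuring 1.55 Å at the product end and a C8-C10 distance of 1.56 Å in the path's last minimum.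

Next, the bonding. GFN2-xTB supplied charges and Wiberg bond orders. The saddle point has C9-C5 with a bond order of 0.41 in the transition state and C8-C10 with a bond order of 0.26. The drawn double bond of the methyl vinyl ether shows C5-C10 with a bond order of 1.43. Between the ring nitrogens there are N6-N3 with a bond order of 1.56 and N7-N1 with a bond order of 1.54. Around C9 the computation gives N3-C9 with a bond order of 1.17 and C9-N7 with a bond order of 1.19. Around C8 it has C8-N6 with a bond order of 1.24 and C8-N1 with a bond order of 1.24.

On charge, the methyl vinyl ether has given up electron density at the transition state, and the substrate has taken up electron density at the transition state.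

Now the height. Numbers mean gas-phase electronic energy, counted from the partners' complex. The calculation yields a barrier that comes to 22.1 kcal/mol. The step as a whole comes with an energy of reaction of -10.1 kcal/mol from the first minimum to the last. The barrier starts from one conformer and arrangement of the partners, and a lower one is not ruled out.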